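Start where nothing has yet changed. One partner is the azide `C[N:1]=[N+:9]=[N-:6]`, a chain of three nitrogen atoms with a methyl group on N1, a formal positive charge on N9 and a formal negative charge on N6. The other is the alkyne `COB(OC)[C:4]#[CH:8]`, whose triple bond joins C4, the carbon that bears the boron atom with its two methoxy groups, to C8, the carbon that bears a hydrogen. The product is `COB(OC)[c:4]1[n:1](C)[n:9][n:6][cH:8]1`, a five-membered ring. Reading the drawings against each other shows what has to happen. N1-C4 forms. N6-C8 forms. The methyl-bearing nitrogen ends up next to the boron-bearing carbon in the ring.

That much the drawings give, and a sceptic has to ask what they leave open. How high is the climb? Where on the path does the top lie? Do the two new bonds grow in a single sweep or with a pause between them? How long are N1-C4 and N6-C8 at a given point, and how much bonding do they carry there?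

None of these questions can be put to a number until the conventions are fixed. For the energies, barriers are counted from the complex of the two partners; unless something else is named they are given in electronic energy, in the gas phase, at B3LYP-D3(BJ)/def2-SVP. For the bonding, bond orders are Wiberg bond orders in the IAO basis.

The place to look now is the upper part of the climb, at the two gaps between the nitrogen ends of the azide and the two alkyne carbons. In the calculation, 24% into the stretch of the path in which the bonds change, the electronic energy at B3LYP-D3(BJ)/def2-SVP in the gas phase stands at 17.8 kcal/mol above the complex of the two partners; N1-C4 is 2.35 Å long (bond order 0.18), N6-C8 is 2.08 Å long (0.31).

Is that already the top? On the location of the saddle point, the transition state lies at 30% of the stretch of the path in which the bonds change. As a verdict on its character, judged by how far the bond changes have come, the transition state is early.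

What needs to be known next is the state of the same two contacts once the top has been passed, and what the energy is there. The computed path has this: 50% into the stretch of the path in which the bonds change, the electronic energy at B3LYP-D3(BJ)/def2-SVP in the gas phase stands at 9.7 kcal/mol above the complex of the two partners; N1-C4 is 2.12 Å long (bond order 0.48), N6-C8 is 1.68 Å long (0.80).

For each new bond there is also a midpoint to ask about. For one contact, N6-C8 is half changed at 45% of the stretch of the path in which the bonds change. For the other, N1-C4 is half changed at 61% of that stretch.

Is there a pause anywhere between these changes? On that count, along the path the bonds change in one stage.

The height of the climb remains. The path's own top amounts to an 18.3 kcal/mol barrier in electronic energy above the complex of the two partners at B3LYP-D3(BJ)/def2-SVP in the gas phase. A sceptic then asks what a second treatment of the energy makes of the same geometries, and the reply is a 23.1 kcal/mol barrier in electronic energy above the complex of the two partners at ωB97M-V/def2-TZVP//B3LYP-D3(BJ)/def2-SVP in the gas phase.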